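`C=C/[CH:1]=[N+:8](/C)[CH2-:7].Br[C:2]#[CH:3]>>C=C[C@H:1]1[N:8](C)[CH2:7][C:2](Br)=[CH:3]1`

`C=C/[CH:1]=[N+:8](/C)[CH2-:7].CO[C:2]#[CH:3]>>C=C[C@H:1]1[N:8](C)[CH2:7][C:2](OC)=[CH:3]1`

The two reactions shown share their class: either one, taken from left to right as drawn, is a 1,3-dipolar cycloaddition of an azomethine ylide to an alkyne.

Same ylide on the left of both reactions: `C=C/[CH:1]=[N+:8](/C)[CH2-:7]`, with a C1-N8 double bond, a positive charge on N8, a negative charge on C7 and a vinyl group on C1. Its partner is a terminal alkyne, with C2 and C3 joined by a triple bond and a hydrogen on C3: `Br[C:2]#[CH:3]` in the bromo member, `CO[C:2]#[CH:3]` in the methoxy member. On the right of each stands one neutral molecule, `C=C[C@H:1]1[N:8](C)[CH2:7][C:2](Br)=[CH:3]1` for the bromo member and `C=C[C@H:1]1[N:8](C)[CH2:7][C:2](OC)=[CH:3]1` for the methoxy member, with a five-membered ring of C1, N8, C7, C2 and C3. The right-hand side has two bonds that the left-hand side lacks: C1-C3 and C7-C2. Gone from the drawing are the second bond of C1-N8, now a single bond, and one of the three bonds of C3-C2, now a double bond; the charges on N8 and C7 are gone as well. The one changed group sits on C2 on both sides: a bromine atom in the bromo member, the oxygen of a methoxy group in the methoxy member. C2 is itself an end of the new bond C7-C2, so the group stands on an atom whose bonds change.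

Reactants and products keep the structures optimised at B3LYP-D3(BJ)/def2-SVP, at whichever level their energy is computed; one definition serves both members: right-hand side less left-hand side, taken between the separate, relaxed molecules of the two sides; which member has the lower, that is the more negative, reaction energy is said only for differences above 1.0 kcal/mol; neither the kind of energy nor the medium changes: each number is an electronic reaction energy in the gas phase.

The bromo member has a reaction energy of -84.2 kcal/mol at B3LYP-D3(BJ)/def2-SVP, the methoxy member one of -87.5 kcal/mol: the methoxy member is lower in reaction energy by 3.3 kcal/mol.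

At ωB97M-V/def2-TZVP, -89.5 kcal/mol is computed as the reaction energy of the bromo member, -93.3 kcal/mol as that of the methoxy member: the methoxy member is lower in reaction energy by 3.8 kcal/mol.

Run the methoxy member's reaction forwards and the bromo member's backwards, on paper: the energy of that exchange is the methoxy member's reaction energy less the bromo member's.

As the level changes, the bromo member's reaction energy shifts by -5.3 kcal/mol, the methoxy member's by -5.8 kcal/mol; that takes the difference from -3.3 kcal/mol to -3.8 kcal/mol: a change of 0.5 kcal/mol.

From 582 reactions of this class 876 pairs were formed and counted: a pair's difference changes by a median of 0.9 kcal/mol, against 3.6 kcal/mol for a reaction energy alone, both as sizes; in eight pairs out of ten the change is 2.0 kcal/mol or less; a lower member is named at B3LYP-D3(BJ)/def2-SVP in 763 pairs; at ωB97M-V/def2-TZVP that member stays lower in 737, gives way in 1, and the call is too close in 25; this pair is one of the pairs counted for the class.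

In the case of one more pair from this class, estimate the difference at ωB97M-V/def2-TZVP by the one at B3LYP-D3(BJ)/def2-SVP; eight times out of ten the two lie within 2.0 kcal/mol; the lower member stays the lower in 737 of 763 pairs that can be ranked; for a single reaction energy the median shift is 3.6 kcal/mol: at least twice a difference's 0.9 kcal/mol; the accuracy of either level is not what these counts test.

For this pair the rule is off by 0.5 kcal/mol, a miss within the 2.0 kcal/mol that covers eight pairs in ten; and the methoxy member keeps the lower reaction energy from B3LYP-D3(BJ)/def2-SVP to ωB97M-V/def2-TZVP.

How often such an estimate holds was counted on some computed cases of the class; for further cases it may hold less often.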